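Notes to self on this proton relay. The forecaster could see the structures, the bonds that change, the level, the medium and what was asked; it could see no number of the calculation.

The reaction as drawn: `CC(C)(C)O[C@@:7](Oc1ccccc1)([N@H+:6](Cc1nc2c(OCC3CCCCC3)cccc2[nH]1)[C@@H](CO)c1ccccc1)[O-:5].c1ccc[c:4]([nH:1]1)=[O:11]>>OC[C@@H](c1ccccc1)[N:6]([C@:7](OC(C)(C)C)([OH:5])Oc1ccccc1)Cc1nc2c(OCC3CCCCC3)cccc2[nH]1.c1ccc[n:1][c:4]1[OH:11]`

The step is a proton relay through 2-pyridone that turns a zwitterionic tetrahedral adduct into the neutral one.

Reading the left side: C7 carries O5, a tert-butoxy group, a phenoxy group and N6. O5 bears the formal negative charge, and N6 bears H6 and the formal positive charge. In the pyridone, H1 sits on N1 and O11 is the carbonyl oxygen on C4. Two bonds form, O5-H1 and H6-O11, and two break, N6-H6 and N1-H1. On the right, O5 carries the former H1, O11 carries the former H6, and neither N1 nor N6 carries a hydrogen that took part.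

The forecaster reasoned that separated charges on nearby atoms would be badly stabilised in the gas phase. The forecaster judged the alkoxide extremely basic and the ammonium unusually acidic. The forecaster mistook the hydroxy form for the less favourable tautomer of the pyridone, though in the gas phase it is slightly the more stable, and argued that neutralising both charges should pay for forming it and leave a strong driving force. Such a driving force should mean an early, low barrier. Zero-point and thermal corrections should shrink a barrier for proton motion further.

For the geometry, the alkoxide should be the strongest driver, so H1 should move first and sit largely on O5 at the saddle. The forecaster expected O5-H1 to be only modestly longer than a normal hydroxyl bond. The pyridone should then look like its anion, which should make O11 a much better base and pull H6 from N6. The forecaster pictured H6 as the proton in flight at the transition state. Because the step should be early and the ammonium acidic, N6-H6 was expected to be only moderately stretched.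

Now the calculation.

OrbMol v2 (a neural network potential) produced both energies and geometries.

Barriers start from the minimum at the start of the path, as gas-phase free energy (low modes treated after Grimme, 1 atm and 298 K); at the start of the path the molecules form a single complex.

For this relay the calculation returns a barrier that comes to 7.2 kcal/mol. The blind forecast of 2.0 kcal/mol for the barrier turned out 5.2 kcal/mol too low. A single arrangement and conformer of the partners was followed, and a lower one is not ruled out.

On the energy balance of the step, there is a reaction energy that comes to 2.8 kcal/mol between the two end minima, with the products together as one complex. At this level the step is uphill between those minima, so the guess of a strong driving force did not hold.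

On to the geometry, and to the bond that forms at O5. The saddle point has an O5-H1 distance of 1.44 Å at the transition state. The guess of 1.12 Å for O5-H1 was 0.32 Å too short. For comparison there is O5-H1 at 1.00 Å in the path's last minimum. At O11 the optimised structure has an H6-O11 length of 1.09 Å in the transition state and, for comparison, H6-O11 at 0.98 Å in the path's last minimum.

Lengths alone leave open how far each bond has changed. GFN2-xTB supplied the Wiberg bond orders. The oxygen side of the relay shows O5-H1 with a bond order of 0.22 in the transition state and H6-O11 with a bond order of 0.61. Its nitrogen side shows N1-H1 with a bond order of 0.66 and N6-H6 with a bond order of 0.24. The two bonds to the heavy atoms next to the relay come out as C7-O5 with a bond order of 1.18 and O11-C4 with a bond order of 1.29.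

Back to distances, now for the two nitrogens. The first of them shows an N1-H1 separation of 1.03 Å in the path's first minimum and N1-H1 at 1.11 Å at the saddle point. The second shows N6-H6 measuring 1.04 Å at the path's reactant end and N6-H6 at 1.51 Å in the transition structure. The guess of 1.20 Å for N6-H6 was 0.31 Å too short. The potential approximates ωB97M-V in def2-TZVPD. The energy of the saddle point was lowered by three tenths of a kcal/mol, a shift fitted to DFT on like steps.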